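`COC(=O)[C@H:3]1[CH2:1][C:7](=O)[O:6]1>>COC(=O)[CH:3]=[O:6].O=[C:7]=[CH2:1]`

`CCC[C@H:3]1[CH2:1][C:7](=O)[O:6]1>>CCC[CH:3]=[O:6].O=[C:7]=[CH2:1]`

The two reactions shown share their class: either one, taken from left to right as drawn, is a [2+2] cycloreversion of a beta-lactone to a ketene and a carbonyl compound.

The single change between the two structures is the group on C3: a methoxycarbonyl group in the methoxycarbonyl member, a propyl group in the propyl member. The left-hand side of each reaction is one molecule, a four-membered ring of C1, C3, O6 and C7. The right-hand side is two molecules: the ketene, which holds C1 and C7, and the carbonyl compound, which holds C3 and O6. In both members C1-C3 and O6-C7 break, and the ring is gone. C1-C7 rises to a double bond, and C3-O6 rises to a double bond. The changed group sits directly on C3, an atom whose bonds change, on each side: on the left-hand side C3 is a ring atom, and on the right-hand side it is the carbonyl carbon of the carbonyl compound.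

The structures of reactants and products were optimised once, in the gas phase, and both media use them; reaction energies are ranked with their signs, the more negative being the lower, and not ranked at 1.0 kcal/mol or less apart; what is compared throughout is the electronic reaction energy at B3LYP-D3(BJ)/def2-SVP; either member's reaction energy is a difference between the separate, relaxed molecules of the two sides: right-hand side less left-hand side. For the reaction energy in the gas phase the calculation returns 34.6 kcal/mol for the methoxycarbonyl member and 30.9 kcal/mol for the propyl member: the propyl member is lower in reaction energy by 3.7 kcal/mol. In a conductor-like polarizable continuum model of toluene the reaction energy of the methoxycarbonyl member is 35.0 kcal/mol and that of the propyl member 31.1 kcal/mol; the two differ by 3.9 kcal/mol, with the propyl member the lower. Subtracting the methoxycarbonyl member's reaction energy from the propyl member's gives the energy of a formal exchange: the propyl member's reaction forwards, the methoxycarbonyl member's backwards. On going from the gas phase to the conductor-like model of toluene the reaction energy of the methoxycarbonyl member shifts by +0.4 kcal/mol, the one of the propyl member by +0.2 kcal/mol; with its sign, the difference is -3.7 kcal/mol before and -3.9 kcal/mol after the change, 0.2 kcal/mol apart. For 170 pairs from 138 reactions of the class, a reaction energy shifts by 0.2 kcal/mol in the median, a difference by 0.2 kcal/mol (sizes only); eight in ten differences change by 0.5 kcal/mol at most; a lower member can be named in the gas phase in 136 pairs: in the conductor-like model of toluene the same member is lower in 135, the other in none, and the call is too close in 1; that count includes this pair. If a further pair from the class is to be judged, the difference in the gas phase serves as the estimate in the conductor-like model of toluene, to within 0.5 kcal/mol eight times out of ten; the ranking is kept in 135 of 136 ranked pairs; for a single reaction energy the median shift, 0.2 kcal/mol, is not above the 0.2 kcal/mol by which a difference changes; agreement between the two settings is counted; the accuracy of the continuum model is a separate matter. Carried over unchanged, this pair's difference would be off by 0.2 kcal/mol, within the 0.5 kcal/mol allowed; in the gas phase as in the conductor-like model of toluene, the lower reaction energy belongs to the propyl member.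

How often such an estimate holds was counted on some computed cases of the class; for further cases it may hold less often.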